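At the reactant end of the path stand two partners, `C=[NH+][CH2-]` and `C=CC`, and as drawn no bond joins one to the other. With labels on the reacting atoms, the step is drawn as `[CH2:8]=[NH+:2][CH2-:5].C[CH:3]=[CH2:1]>>C[C@@H:3]1[CH2:5][NH:2][CH2:8][CH2:1]1`. The step drawn here, read from left to right, is a 1,3-dipolar cycloaddition of an azomethine ylide to an alkene.

In the ylide, C8 is joined to N2 by a double bond, N2 bears a hydrogen and the positive formal charge, and C5, which carries the negative formal charge, is joined to N2 by a single bond. In the alkene, C1 is a terminal methylene carbon, double-bonded to C3, and C3 carries the methyl group. Two bonds form, C8-C1 and C5-C3, so a ring of five atoms closes through C8, C1, C3, C5 and N2. In the drawn product, `C[C@H:3]1[CH2:1][CH2:8][NH:2][CH2:5]1`, C1-C3 drops to a single bond, C8-N2 drops to a single bond, and both formal charges are gone. N2 keeps its hydrogen, and C3, with the methyl group on it, has one configuration in the drawing. The transition state of this path is endo, the reference group being the methyl group.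

The calculation is needed for what the structures leave open: the energy along the path and the course of the two new bonds. In what comes, by bond order is meant the Wiberg bond order in the IAO basis. The setting, unless another is named: electronic energy, B3LYP-D3(BJ)/def2-SVP, the gas phase, with a barrier measured from the complex of the two partners.

The atom pairs to look at are those of C8-C1 and C5-C3: at 2% of the stretch of the path in which the bonds change, the electronic energy at B3LYP-D3(BJ)/def2-SVP in the gas phase is 1.2 kcal/mol above the complex of the two partners, with C8-C1 at 2.83 Å (bond order 0.08), C5-C3 at 2.82 Å (0.08).

Where does the transition state lie? The transition state lies at 32% of the stretch of the path in which the bonds change. How high does it stand? The calculation gives a barrier of 3.2 kcal/mol above the complex of the two partners, in electronic energy at B3LYP-D3(BJ)/def2-SVP in the gas phase. Beside it stands a barrier of 4.5 kcal/mol above the complex of the two partners, in electronic energy at ωB97M-V/def2-TZVP//B3LYP-D3(BJ)/def2-SVP in the gas phase.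

How far have the two forming bonds come at the transition state? Early or late is judged here by the bond orders: on average the two forming bonds have come 23% of their way at the transition state (early under 40%, late over 60%), which makes it early; the place on the way, in per cent of the stretch, is a second measure. The atoms to look at there are again C8 with C1 and C5 with C3: at 32% of the stretch of the path in which the bonds change, the electronic energy at B3LYP-D3(BJ)/def2-SVP in the gas phase is 3.2 kcal/mol above the complex of the two partners, with C8-C1 at 2.50 Å (bond order 0.25), C5-C3 at 2.47 Å (0.25). From the point at 32% of that stretch the energy has 64.7 kcal/mol yet to fall to the minimum at the product end of the path. Next comes a reaction energy of -61.5 kcal/mol between the minima at the two ends of the path, in electronic energy at B3LYP-D3(BJ)/def2-SVP in the gas phase.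

Do C8-C1 and C5-C3 change together along the path, or one after the other? Along the path C8-C1 and C5-C3 change together. C8-C1 is half changed at 52% of the stretch of the path in which the bonds change, and C5-C3 is half changed at 53% of that stretch.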